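In `Clc1ccc([CH:5]=[N+:6]=[N-:8])cc1` the diazo carbon C5 carries a 4-chlorophenyl group and a hydrogen, and in `[CH2:5]=[N+:6]=[N-:8]` it carries two hydrogens. The partner in both members is the alkyne `COC[C:7]#[CH:2]`, whose internal carbon C7 bears a methoxymethyl group and whose terminal carbon C2 bears a hydrogen. The reaction as drawn is `Clc1ccc([CH:5]=[N+:6]=[N-:8])cc1.COC[C:7]#[CH:2]>>COC[C:7]1=[CH:2][N:8]=[N:6][C@H:5]1c1ccc(Cl)cc1`. C5-C7 forms and N8-C2 forms, so a five-membered ring closes. The one change therefore sits directly on C5, an atom that gains a bond.

What should the 4-chlorophenyl group do to the barrier? The forecaster reasoned that the aryl ring would hold the diazo reactant down through conjugation with the carbon-nitrogen-nitrogen unit. It reasoned that the ring would twist at the transition state and that this conjugation would be largely lost. Part of that stabilisation should then return as barrier. The ring on C5 should also force the alkyne and its methoxymethyl arm away at a cost in distortion energy. The forecaster expected the chlorine to lower the highest occupied orbital of the diazo compound and to weaken the main frontier interaction with the alkyne. The forecaster concluded that the hydrogen member would have the lower barrier. It guessed a size for that gap as well.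

Unless something else is named, barriers are counted from the separated molecules and given in electronic energy, in the gas phase, at ωB97M-V/def2-TZVP//B3LYP-D3(BJ)/def2-SVP. The blind forecast that the hydrogen member would have the lower barrier does not hold: the barrier in electronic energy above the separated molecules at ωB97M-V/def2-TZVP//B3LYP-D3(BJ)/def2-SVP in the gas phase for the hydrogen member, 16.0 kcal/mol, is higher than that for the 4-chlorophenyl member, 13.0 kcal/mol. On the size of the gap, the blind forecast of 3.0 kcal/mol for the gap by which the hydrogen member would lie below the other, both barriers taken in electronic energy above the separated molecules at ωB97M-V/def2-TZVP//B3LYP-D3(BJ)/def2-SVP in the gas phase, came out 6.0 kcal/mol too large. In the calculation, the barrier in electronic energy above the separated molecules at ωB97M-V/def2-TZVP//B3LYP-D3(BJ)/def2-SVP in the gas phase of the 4-chlorophenyl member lies 3.0 kcal/mol below that of the hydrogen member.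

What do the two saddle points look like? The bond orders are of Wiberg's kind, in the IAO basis and the charges are IAO charges, at B3LYP-D3(BJ)/def2-SVP. The natural bond to ask about is C5-C7, which ends on the carbon that carries the change. The 4-chlorophenyl member has lengths of 2.25 Å for C5-C7 and 2.26 Å for N8-C2 at the transition state of the 4-chlorophenyl member, and the hydrogen member has lengths of 2.25 Å for C5-C7 and 2.31 Å for N8-C2 at the transition state of the hydrogen member. The two members are about the same in the C5-C7 distance, the charge on N8, the charge on C7 and the charge on C2, all at the transition state.

And N8-C2, at the other side of the ring? N8-C2 at the transition state of the hydrogen member, 2.31 Å, is longer than that bond at the transition state of the 4-chlorophenyl member, 2.26 Å. Within the aryl member, C5-C7 and N8-C2 are about equally far along at the transition state of the 4-chlorophenyl member. For the position along the path, the transition state is early in both members.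

What charge sits on C5 itself, the atom that was changed? The charge on C5 at the transition state of the hydrogen member, -0.30 e, is more negative than that at the transition state of the 4-chlorophenyl member, -0.12 e.

Where does the step end? Both members end in the closed ring, and here the reaction energy in electronic energy between the separate, relaxed molecules of the two sides at ωB97M-V/def2-TZVP//B3LYP-D3(BJ)/def2-SVP in the gas phase for the hydrogen member, -57.3 kcal/mol, is lower than that for the 4-chlorophenyl member, -54.8 kcal/mol.

A second pair of barrier values stands beside the first: the barrier in electronic energy above the separated molecules at B3LYP-D3(BJ)/def2-SVP in the gas phase for the 4-chlorophenyl member, 8.6 kcal/mol, is lower than that for the hydrogen member, 12.7 kcal/mol.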